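`Br[c:7]1[cH:9][cH:1]o[cH:4]1.NC(=O)[CH:5]=[CH2:3]`

I start with the ring in which the bonds change. At the saddle point the reacting atoms form a ring of six atoms: C1, C9, C7 and C4 from the furan, C5 and C3 from the alkene. I write the whole step down to keep the labels straight: `Br[c:7]1[cH:9][cH:1]o[cH:4]1.NC(=O)[CH:5]=[CH2:3]>>NC(=O)[C@H:5]1[C@@H:4]2O[C@@H:1]([CH:9]=[C:7]2Br)[CH2:3]1`.

Now the partners. The diene is `Br[c:7]1[cH:9][cH:1]o[cH:4]1`. Its bromine sits on C7. C1 and C4 are the two carbons next to the ring oxygen. The other partner is `[CH2:3]=[CH:5]C(N)=O`. Its amide group sits on C5, and C3 is the methylene end.

Which bonds must change? C1-C3 forms. C4-C5 forms. That ties the alkene across the two carbons beside the oxygen, so the oxygen becomes a bridge in the product `NC(=O)[C@@H:5]1[CH2:3][C@@H:1]2[CH:9]=[C:7](Br)[C@H:4]1O2`. C1-C9 drops to a single bond. C7-C4 drops to a single bond. C9-C7 rises to a double bond, and the bromine stays on C7. C3-C5 drops to a single bond. The amide-bearing carbon C5 is joined to C4, the carbon beside the brominated one. The shape of the transition state is endo, with the amide's carbonyl group s-cis to the reacting C3-C5 double bond.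

I need an energy now, and an energy needs a convention. Here it is: barriers are counted from the separated molecules; unless something else is named they are given in electronic energy, in the gas phase, at B3LYP-D3(BJ)/def2-SVP. The geometries were found at B3LYP-D3(BJ)/def2-SVP, the saddle point's and the minima's alike. Every other level is a single point on those geometries.

How high is the barrier? And what does each change of level do to it? I leave both open and take the levels one at a time.

I begin with the shifts, each counted from the geometry's own level. I take the plain variant of the same functional. In electronic energy in the gas phase, the change from B3LYP-D3(BJ)/def2-SVP to B3LYP/6-31G(d)//B3LYP-D3(BJ)/def2-SVP raises the barrier, counted from the separated molecules, by 8.9 kcal/mol. I then keep the functional of the geometry and change the basis set. In electronic energy in the gas phase, the change from B3LYP-D3(BJ)/def2-SVP to B3LYP-D3(BJ)/def2-TZVP//B3LYP-D3(BJ)/def2-SVP raises the barrier, counted from the separated molecules, by 3.7 kcal/mol. Then another functional. In electronic energy in the gas phase, the change from B3LYP-D3(BJ)/def2-SVP to M06-2X/def2-TZVP//B3LYP-D3(BJ)/def2-SVP raises the barrier, counted from the separated molecules, by 3.4 kcal/mol. One level is left. In electronic energy in the gas phase, the change from B3LYP-D3(BJ)/def2-SVP to ωB97X-D/def2-SVP//B3LYP-D3(BJ)/def2-SVP raises the barrier, counted from the separated molecules, by 2.7 kcal/mol.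

Now the barriers themselves, in the same order. For the approach of the two molecules, on the geometries optimised at B3LYP-D3(BJ)/def2-SVP, the saddle point's and those of the minima on both sides, the barrier in electronic energy above the separated molecules in the gas phase comes to 13.8 kcal/mol at B3LYP-D3(BJ)/def2-SVP, 22.8 kcal/mol at B3LYP/6-31G(d), 17.5 kcal/mol at B3LYP-D3(BJ)/def2-TZVP, 17.2 kcal/mol at M06-2X/def2-TZVP and 16.6 kcal/mol at ωB97X-D/def2-SVP.

What about the other side of the step? I take the reaction energies in the same order again. The geometry's own level has a reaction energy of -13.3 kcal/mol in electronic energy between the separate, relaxed molecules of the two sides at B3LYP-D3(BJ)/def2-SVP in the gas phase. The plain variant yields a reaction energy of -6.2 kcal/mol in electronic energy between the separate, relaxed molecules of the two sides at B3LYP/6-31G(d)//B3LYP-D3(BJ)/def2-SVP in the gas phase. With the other basis set I find a reaction energy of -8.5 kcal/mol in electronic energy between the separate, relaxed molecules of the two sides at B3LYP-D3(BJ)/def2-TZVP//B3LYP-D3(BJ)/def2-SVP in the gas phase. Next comes a reaction energy of -13.7 kcal/mol in electronic energy between the separate, relaxed molecules of the two sides at M06-2X/def2-TZVP//B3LYP-D3(BJ)/def2-SVP in the gas phase. The final single point has a reaction energy of -18.6 kcal/mol in electronic energy between the separate, relaxed molecules of the two sides at ωB97X-D/def2-SVP//B3LYP-D3(BJ)/def2-SVP in the gas phase.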